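Two structures and one drawn step, and I read them before anything else: `c1ccc([C:5]#[N+:4][CH2-:6])cc1.C/[CH:3]=[CH:8]\C=O>>C[C@H:3]1[CH2:6][N:4]=[C:5](c2ccccc2)[C@H:8]1C=O`. The forecaster reasoned that the formal negative charge made C6 the nucleophilic end, probably a mistake, since in a nitrile ylide like this one that end is usually the nitrile carbon, C5. It judged that the aldehyde group would leave C3 electron poor.

The step drawn here, read from left to right, is a 1,3-dipolar cycloaddition of a nitrile ylide to an alkene. Partner A is `[CH2-:6][N+:4]#[C:5]c1ccccc1`, which bears N4, C5 and C6, and partner B is `C/[CH:3]=[CH:8]\C=O`, which bears C3 and C8.

I stay with the drawing for a moment. N4 stands between C5 and C6. C5 carries the phenyl group and a triple bond to N4. C6 is a methylene end. On the other side, C3 carries the methyl group and C8 carries the aldehyde group. Two new bonds must appear: C5-C8 forms and C6-C3 forms. C8-C3 drops to a single bond. The triple bond of the first molecule ends up as a double bond. The product holds a five-membered ring. I commit to that reading and go back to the forecaster.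

The forecaster reasoned that C6-C3 would run ahead at the saddle point. It expected C5-C8 to stay the longer of the two, since electron flow into the alkene should come before closure at C8. The forecaster expected both forming bonds to be still long. It reasoned that a strongly exergonic ring formation and a reactive dipole should put the transition state early. The forecaster thought that a high-energy dipole and an activated alkene should react readily from the complex.

Those are the stakes. Now I turn to the calculation, and I start with the geometry. The path runs in one stage. The transition state is s-trans, with the oxygen of the carbonyl group on C8 on the side of its bond to C8 away from the double bond C8-C3.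

I take the bond on the phenyl side. The optimised structure has C5-C8 measuring 2.58 Å at the transition state. The forecast of 2.65 Å for C5-C8 is 0.07 Å longer than the calculated value and counts as a hit.

Next comes the bond on the methyl side. Here the saddle point has C6-C3 measuring 2.39 Å. The forecast of 2.15 Å for C6-C3 is 0.24 Å shorter than the calculated value.

I want a scale for those distances. The closed ring has C5-C8 measuring 1.53 Å at the product end of the path and C6-C3 measuring 1.55 Å.

Distances are one measure, and I want a second. Bond orders are Wiberg bond orders in the IAO basis and charges are IAO charges, at B3LYP-D3(BJ)/def2-SVP. The saddle point carries C5-C8 with a bond order of 0.15 at the transition state and C6-C3 with a bond order of 0.27. Two bonds inside the partners belong here too, and the same structure has C8-C3 with a bond order of 1.58 and C6-N4 with a bond order of 1.41.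

How far have the new bonds come? C5-C8 has made 15% of its change in bond order, and C6-C3 has made 26% of its change in bond order. On average the two forming bonds stand at 21% of their change in bond order. The blind forecast that the transition state would be early holds: this is an early transition state.

That settles the geometry. Energies remain, and I fix their convention now. The level is ωB97M-V/def2-TZVP//B3LYP-D3(BJ)/def2-SVP in the gas phase, the energies are given in free energy (low modes after Grimme, 1 atm) and a barrier is counted from the complex of the two partners, unless something else is named.

What lies between the two ends of the path? The step carries a reaction energy of -61.5 kcal/mol in free energy (low modes after Grimme, 1 atm) between the minima at the two ends of the path at ωB97M-V/def2-TZVP//B3LYP-D3(BJ)/def2-SVP in the gas phase.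

What does it cost to bring each partner into its saddle-point shape? The electronic distortion energy of partner A at B3LYP-D3(BJ)/def2-SVP in the gas phase, 10.1 kcal/mol, is larger than that of partner B, 5.1 kcal/mol. Against that stands an electronic interaction energy of -18.3 kcal/mol between the two distorted partners at the transition state at B3LYP-D3(BJ)/def2-SVP in the gas phase.

One question is left: how high is the climb from the complex? One set of structures, the saddle point and the minima on both sides as optimised at B3LYP-D3(BJ)/def2-SVP, gives a barrier in free energy (low modes after Grimme, 1 atm) above the complex of the two partners in the gas phase of 6.3 kcal/mol at B3LYP-D3(BJ)/def2-SVP, 6.9 kcal/mol at B3LYP-D3(BJ)/def2-TZVP, 8.2 kcal/mol at M06-2X/def2-TZVP, 5.2 kcal/mol at PBE0-D3(BJ)/def2-SVP and 8.1 kcal/mol at ωB97M-V/def2-TZVP. The blind forecast of 13.0 kcal/mol for the barrier in free energy (low modes after Grimme, 1 atm) above the complex of the two partners at ωB97M-V/def2-TZVP//B3LYP-D3(BJ)/def2-SVP in the gas phase lies 4.9 kcal/mol over the calculated value.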